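The nitrile oxide `CC(C)[C:4]#[N+:8][O-:1]` carries an isopropyl group on C4, and C4 is bonded to N8, which carries O1. The alkyne `[CH:7]#[C:2]c1ccccn1` has a pyridine ring on C2, attached through the ring carbon next to the ring nitrogen, while its other end, C7, carries a hydrogen. The whole step as drawn: `CC(C)[C:4]#[N+:8][O-:1].c1ccc([C:2]#[CH:7])nc1>>CC(C)[c:4]1[n:8][o:1][cH:7][c:2]1-c1ccccn1`. C4 joins C2 and O1 joins C7, so two new bonds form and a five-membered ring closes, with the isopropyl group and the pyridine ring on neighbouring ring atoms.

The step drawn here, read from left to right, is a 1,3-dipolar cycloaddition of a nitrile oxide to an alkyne.

How high should the barrier be? The forecaster thought that an alkyne would react somewhat slower than an alkene. It reasoned that the pyridine ring would lower the empty orbital of the alkyne. It expected the isopropyl group to raise the filled orbital of the nitrile oxide slightly. The forecaster assumed a typical gas-phase barrier for this kind of addition and expected the heteroaryl group to lower it a little. For the energy of the whole step, the forecaster reasoned that two pi bonds would become two sigma bonds. It expected a strong release of energy, and it argued that the new aromatic ring would add to that release.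

For everything below, the level is ωB97M-V/def2-TZVP//B3LYP-D3(BJ)/def2-SVP in the gas phase, the energies are given in electronic energy and a barrier is counted from the separated molecules, unless something else is named. The saddle point has an 11.8 kcal/mol barrier in electronic energy above the separated molecules at ωB97M-V/def2-TZVP//B3LYP-D3(BJ)/def2-SVP in the gas phase. For the climb to that point, the blind forecast of 14.0 kcal/mol for the barrier in electronic energy above the separated molecules at ωB97M-V/def2-TZVP//B3LYP-D3(BJ)/def2-SVP in the gas phase was 2.2 kcal/mol too high.

Now keep the same saddle point and change the kind of energy. The first rung shows a 12.5 kcal/mol barrier in electronic energy with zero-point energy above the separated molecules at ωB97M-V/def2-TZVP//B3LYP-D3(BJ)/def2-SVP in the gas phase.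

The enthalpy of activation is the heat that must go in to bring the separated molecules to the saddle point at constant pressure, with vibrational and thermal energy counted.

The next rung shows a 12.1 kcal/mol barrier in enthalpy above the separated molecules at ωB97M-V/def2-TZVP//B3LYP-D3(BJ)/def2-SVP in the gas phase. Free energy comes next, with a 25.3 kcal/mol barrier in free energy (harmonic, 1 atm) above the separated molecules at ωB97M-V/def2-TZVP//B3LYP-D3(BJ)/def2-SVP in the gas phase. The barrier, counted from the separated molecules, rises by 13.5 kcal/mol when free energy (harmonic, 1 atm) takes the place of electronic energy at B3LYP-D3(BJ)/def2-SVP in the gas phase. Treating the low modes after Grimme gives a 26.2 kcal/mol barrier in free energy (low modes after Grimme, 1 atm) above the separated molecules at ωB97M-V/def2-TZVP//B3LYP-D3(BJ)/def2-SVP in the gas phase. The other standard state gives a 23.4 kcal/mol barrier in free energy (harmonic, 1 M) above the separated molecules at ωB97M-V/def2-TZVP//B3LYP-D3(BJ)/def2-SVP in the gas phase. With both changes in place, the step has a 24.3 kcal/mol barrier in free energy (low modes after Grimme, 1 M) above the separated molecules at ωB97M-V/def2-TZVP//B3LYP-D3(BJ)/def2-SVP in the gas phase.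

Last, where the step leads. The path ends on a -78.0 kcal/mol reaction energy in electronic energy between the minima at the two ends of the path at ωB97M-V/def2-TZVP//B3LYP-D3(BJ)/def2-SVP in the gas phase. The same path carries a -74.1 kcal/mol reaction energy in electronic energy between the minima at the two ends of the path at B3LYP-D3(BJ)/def2-SVP in the gas phase. The two sides show a -85.3 kcal/mol reaction energy in electronic energy between the separate, relaxed molecules of the two sides at ωB97M-V/def2-TZVP//B3LYP-D3(BJ)/def2-SVP in the gas phase. Concerning the overall energy change, the blind forecast of -70.0 kcal/mol for the reaction energy in electronic energy between the separate, relaxed molecules of the two sides at ωB97M-V/def2-TZVP//B3LYP-D3(BJ)/def2-SVP in the gas phase was 15.3 kcal/mol too high.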